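The bonds to be made and broken are named by the labels in `O=C1C[C:9](=O)[O:1][CH2:2]1>>O=C(C[CH:9]=O)[CH:2]=[O:1]`. In this step, as in every member of its class, a carbon-hydrogen bond forms, a carbon-hydrogen bond breaks, a carbon-oxygen bond breaks and a carbon-oxygen single bond becomes a double bond; the members are steps that start from one molecule, all from two public data sets and recomputed here. For the class it counts which bonds change and which of them share an atom, nothing else in the molecule; no member has more than 9 non-hydrogen atoms. C9-H2 forms; C2-H2 and C9-O1 break; C2-O1 rises to a double bond. The reactant is a lactone with a five-membered ring of four carbons and one oxygen, holding a ketone carbonyl and an ester carbonyl separated by one methylene group. C9 is the ester carbonyl carbon, bearing its doubly bonded oxygen, the ring oxygen O1 and the methylene group between the two carbonyl carbons. O1 links C9 to C2. C2 is a further methylene carbon of the ring, carrying H2 and one other hydrogen, and it is bonded to O1 and to the ketone carbon. At the saddle point the reacting atoms C9, H2, C2 and O1 form a ring of four atoms. The product is an open chain of four carbons ending in two new aldehyde groups: C9 now bears the former H2 and its oxygen, and C2 now bears O1 as a carbonyl oxygen and one hydrogen. B3LYP-D3(BJ)/def2-SVP, gas phase, for energies, geometries and harmonic frequencies alike; in this class one molecule passes through the saddle point, and both barriers count from the minimum at the reactant end of the path. Zero-point energy is what a molecule's vibrations keep at absolute zero; a barrier takes in its change from starting point to saddle point. This step's barrier is 84.4 kcal/mol in electronic energy and 79.7 kcal/mol with zero-point energy: a correction of -4.7 kcal/mol. Over 63 counted steps of the class: a median correction of -4.3 kcal/mol, -5.5 kcal/mol to -3.4 kcal/mol for four in five; this step's correction lies inside that range. An estimate for a further step of the class: its electronic barrier with 4.3 kcal/mol taken off, give or take 1.2 kcal/mol; at least four counted steps in five bear that out. On this step the rule predicts 80.1 kcal/mol, the calculation finds 79.7 kcal/mol, 0.4 kcal/mol away, inside the margin.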